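Nothing here is taken on trust, so begin with the drawing alone: `[CH2:8]=[NH+:3][CH2-:1].C[Si](C)(C)CC[C:6]#[CH:4]>>C[Si](C)(C)CC[C:6]1=[CH:4][CH2:8][NH:3][CH2:1]1`. What sits on the reacting atoms? C1 and C8 are methylene ends, each with two hydrogens and each bonded to N3, which bears one hydrogen and the positive charge. C1 bears the negative charge, and C8 is double-bonded to N3. On the alkyne, C4 is the terminal carbon with its one hydrogen, and C6 bears a two-carbon chain that ends in a trimethylsilyl group.

The step drawn here, read from left to right, is a 1,3-dipolar cycloaddition of an azomethine ylide to an alkyne.

What must change? As drawn, C8 joins C4 and C1 joins C6, so two bonds form. The product `C[Si](C)(C)CC[C:6]1=[CH:4][CH2:8][NH:3][CH2:1]1` holds a ring of five atoms. C8-N3 drops to a single bond, and C4-C6, triple on the left, is drawn double on the right. The drawing stops there, and what lies between its two sides has to come from the calculation. Two conventions are needed for that.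

Unless the sentence names something else, read every energy as electronic energy at B3LYP-D3(BJ)/def2-SVP in the gas phase and every barrier as measured from the complex of the two partners. Bond orders are Wiberg bond orders in the IAO basis and charges are IAO charges.

Where does the transition state lie? The transition state is reached at 27% of the stretch of the path in which the bonds change. What separates C8 from C4 and C1 from C6 at that spot? Once 27% of the stretch of the path in which the bonds change lies behind, the electronic energy at B3LYP-D3(BJ)/def2-SVP in the gas phase has come to 4.0 kcal/mol above the complex of the two partners; C8-C4 measures 2.51 Å (bond order 0.21), C1-C6 measures 2.50 Å (0.20).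

How high is the barrier, then? The calculation arrives at a barrier that comes to 4.0 kcal/mol above the complex of the two partners, in electronic energy at B3LYP-D3(BJ)/def2-SVP in the gas phase. Right beside it stands a barrier that comes to 4.9 kcal/mol above the complex of the two partners, in electronic energy at ωB97M-V/def2-TZVP//B3LYP-D3(BJ)/def2-SVP in the gas phase.

How far have the two forming bonds come at the transition state? Early or late is judged here by the bond orders: on average the two forming bonds have come 19% of their way at the transition state (early under 40%, late over 60%), which makes it early; the place on the way, in per cent of the stretch, is a second measure. Does C8-C4 stand in front of C1-C6 there, or the reverse? At the transition state, C8-C4 and C1-C6 are about equally far along. And along the whole stretch, do the two bonds change one after the other? Along the path C8-C4 and C1-C6 change together. Where does C8-C4 reach its midpoint? C8-C4 is half changed at 50% of the stretch of the path in which the bonds change. Where does C1-C6 reach its own? C1-C6 is half changed at 51% of that stretch.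

What do C8-C4 and C1-C6 measure at the far side of the stretch, and what bond orders do they carry there? Once 99% of the stretch of the path in which the bonds change lies behind, the electronic energy at B3LYP-D3(BJ)/def2-SVP in the gas phase has come to 63.9 kcal/mol below the complex of the two partners; C8-C4 measures 1.63 Å (bond order 0.96), C1-C6 measures 1.62 Å (0.95).

How much remains? At 99% of that stretch the path is not yet at its end: the energy there lies 15.2 kcal/mol above the minimum at the product end of the path. The step as a whole carries a -79.1 kcal/mol reaction energy between the minima at the two ends of the path, in electronic energy at B3LYP-D3(BJ)/def2-SVP in the gas phase.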